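Let us look at what sits on the board: `C=C[O-:4].CO[C:1]1=[CH:7]CC[C:3]1=[O:9]>>C=C[O:4][C@H:7]1CC[C:3]([O-:9])=[C:1]1OC`. In the left-hand pair, O4 carries the negative charge and is bonded to a vinyl group. C7 is a ring carbon with one hydrogen, joined by a double bond to C1. C1 bears the methoxy group and is bonded to C3, and C3 carries O9 as a carbonyl oxygen. The ring of the second molecule has five atoms. On the right we see the new bond O4-C7 in place. C1-C3 rises to a double bond, C7-C1 drops to a single bond, C3-O9 drops to a single bond, and the negative charge is now drawn on O9. The step drawn here, read from left to right, is a conjugate addition to an unsaturated carbonyl compound.

What should we make of this before any number? From the structures one would expect the methoxy group on C1 to donate electron density into the enone and to blunt the positive character at C7. The forecaster reasoned that this would deactivate the electrophile. It also reasoned that an anion adding to a neutral molecule should remain facile. The forecaster judged that these two pulls should set the height of the barrier. The forecaster argued that both ends would hold a delocalized anion and that the charge stabilization should roughly cancel. It expected the conjugation of the carbon-carbon double bond with the carbonyl to be lost. It expected a new carbon-oxygen sigma bond on a rather electron-rich vinyl ether to stand against that loss. The forecaster concluded that the addition should run uphill in a polar continuum.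

Time to fix our terms: what follows is electronic energy at ωB97M-V/def2-TZVP on geometries from B3LYP-D3(BJ)/ma-def2-SVP (with p functions on hydrogen) in a conductor-like polarizable continuum model of dimethyl sulfoxide wherever nothing else is named, with each barrier counted from the separated molecules; the geometries were optimised in that medium too. For this saddle point the calculation has an 8.7 kcal/mol barrier in electronic energy above the separated molecules at ωB97M-V/def2-TZVP//B3LYP-D3(BJ)/ma-def2-SVP (with p functions on hydrogen) in a conductor-like polarizable continuum model of dimethyl sulfoxide. On the height of the saddle point, the blind forecast of 16.0 kcal/mol for the barrier in electronic energy above the separated molecules at ωB97M-V/def2-TZVP//B3LYP-D3(BJ)/ma-def2-SVP (with p functions on hydrogen) in a conductor-like polarizable continuum model of dimethyl sulfoxide came out 7.3 kcal/mol too high.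

Now we walk from one kind of energy to the next. Zero-point energy is the energy of vibration that a molecule keeps even in its lowest state. Next on the board comes a 10.2 kcal/mol barrier in electronic energy with zero-point energy above the separated molecules at ωB97M-V/def2-TZVP//B3LYP-D3(BJ)/ma-def2-SVP (with p functions on hydrogen) in a conductor-like polarizable continuum model of dimethyl sulfoxide. Enthalpy gives a 9.8 kcal/mol barrier in enthalpy above the separated molecules at ωB97M-V/def2-TZVP//B3LYP-D3(BJ)/ma-def2-SVP (with p functions on hydrogen) in a conductor-like polarizable continuum model of dimethyl sulfoxide. The step to free energy brings a 21.5 kcal/mol barrier in free energy (harmonic, 1 atm) above the separated molecules at ωB97M-V/def2-TZVP//B3LYP-D3(BJ)/ma-def2-SVP (with p functions on hydrogen) in a conductor-like polarizable continuum model of dimethyl sulfoxide. The treatment of the low modes comes next, with a 22.3 kcal/mol barrier in free energy (low modes after Grimme, 1 atm) above the separated molecules at ωB97M-V/def2-TZVP//B3LYP-D3(BJ)/ma-def2-SVP (with p functions on hydrogen) in a conductor-like polarizable continuum model of dimethyl sulfoxide. Then we turn to the standard state and write a 19.6 kcal/mol barrier in free energy (harmonic, 1 M) above the separated molecules at ωB97M-V/def2-TZVP//B3LYP-D3(BJ)/ma-def2-SVP (with p functions on hydrogen) in a conductor-like polarizable continuum model of dimethyl sulfoxide. With both of these changes in place, we arrive at a 20.4 kcal/mol barrier in free energy (low modes after Grimme, 1 M) above the separated molecules at ωB97M-V/def2-TZVP//B3LYP-D3(BJ)/ma-def2-SVP (with p functions on hydrogen) in a conductor-like polarizable continuum model of dimethyl sulfoxide.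

We keep the structures as they are and change the method. With the saddle point and the minima on both sides kept as optimised at B3LYP-D3(BJ)/ma-def2-SVP (with p functions on hydrogen), the barrier in electronic energy above the separated molecules in a conductor-like polarizable continuum model of dimethyl sulfoxide comes to 9.0 kcal/mol at B3LYP-D3(BJ)/ma-def2-SVP (with p functions on hydrogen), 9.5 kcal/mol at B3LYP-D3(BJ)/def2-TZVP, 10.7 kcal/mol at ωB97X-D/def2-TZVP and 8.7 kcal/mol at ωB97M-V/def2-TZVP.

Three more shifts remain for us to look at. Going from the gas phase to a conductor-like polarizable continuum model of dichloromethane at B3LYP-D3(BJ)/ma-def2-SVP (with p functions on hydrogen), both on the geometries optimised in a conductor-like polarizable continuum model of dimethyl sulfoxide, in electronic energy, raises the barrier, counted from the separated molecules, by 18.2 kcal/mol. In the same way, going from the gas phase to a conductor-like polarizable continuum model of dimethyl sulfoxide at B3LYP-D3(BJ)/ma-def2-SVP (with p functions on hydrogen), both on the geometries optimised in a conductor-like polarizable continuum model of dimethyl sulfoxide, in electronic energy, raises the barrier, counted from the separated molecules, by 20.2 kcal/mol. And going from the gas phase to a conductor-like polarizable continuum model of water at B3LYP-D3(BJ)/ma-def2-SVP (with p functions on hydrogen), both on the geometries optimised in a conductor-like polarizable continuum model of dimethyl sulfoxide, in electronic energy, raises the barrier, counted from the separated molecules, by 20.4 kcal/mol.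

That leaves the question of where the step leads. The path ends at a 4.7 kcal/mol reaction energy in electronic energy between the minima at the two ends of the path at B3LYP-D3(BJ)/ma-def2-SVP (with p functions on hydrogen) in a conductor-like polarizable continuum model of dimethyl sulfoxide. The calculation also has a 3.1 kcal/mol reaction energy in electronic energy between the minima at the two ends of the path at ωB97M-V/def2-TZVP//B3LYP-D3(BJ)/ma-def2-SVP (with p functions on hydrogen) in a conductor-like polarizable continuum model of dimethyl sulfoxide. We also note a 3.1 kcal/mol reaction energy in electronic energy between the separate, relaxed molecules of the two sides at ωB97M-V/def2-TZVP//B3LYP-D3(BJ)/ma-def2-SVP (with p functions on hydrogen) in a conductor-like polarizable continuum model of dimethyl sulfoxide. The blind forecast of 4.0 kcal/mol for the reaction energy in electronic energy between the separate, relaxed molecules of the two sides at ωB97M-V/def2-TZVP//B3LYP-D3(BJ)/ma-def2-SVP (with p functions on hydrogen) in a conductor-like polarizable continuum model of dimethyl sulfoxide came out 0.9 kcal/mol too high, which counts as a hit.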